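What can be said about this barrier before anything is computed for this molecule? To begin, only what the drawings hold. The reactant is `C[C@@H:4]([O:5]O)[C@@H:2](C)[NH2:8]` and the product is `C[C@H:4]([NH2:8])[C@H:2](C)[O:5]O`. C2 and C4 are neighbours in a chain of four carbon atoms. C2 carries the amino nitrogen N8, and C4 carries O5, the inner oxygen of the hydroperoxy group. In the product the two substituents have changed places. That asks for four changes of bonding: C4-N8 forms and C2-O5 forms, while C4-O5 breaks and C2-N8 breaks. The reacting atoms C2, C4, O5 and N8 close a ring of four atoms at the transition state.

Is there a set of computed reactions with the same four changes, and what exactly makes it one set?

The members of the class share this much: C4-N8 and C2-O5 form, and C4-O5 and C2-N8 break, from one reactant molecule, in the RGD1 data set, computed anew at B3LYP-D3(BJ)/def2-SVP. Nothing else is shared by rule. The numbers of the class are counted over the 52 reactions of this class from the RGD1 data set that we have computed anew, each with a path of our own that joins its two ends.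

A number from such a set means something only once its convention is fixed, and here what follows is electronic energy at ωB97M-V/def2-TZVP on geometries from B3LYP-D3(BJ)/def2-SVP in the gas phase wherever nothing else is named, with each barrier counted from the minimum at the reactant end of the path. Where, then, does the middle of the set lie? The anchor is a median barrier of the class of 80.5 kcal/mol in electronic energy above the minimum at the reactant end of the path. It is a median, and it is not this reaction's barrier.

How is it turned into a statement about this molecule, and how does that statement fare? The answer comes in one clause: the class card's estimate of 80.6 kcal/mol for the barrier in electronic energy above the minimum at the reactant end of the path at ωB97M-V/def2-TZVP//B3LYP-D3(BJ)/def2-SVP in the gas phase, made without this reaction, came out 6.1 kcal/mol too high. What has to be known next is how the same procedure performs across the set. Counted over those reactions, it leaves a mean absolute error of 4.8 kcal/mol for the card's own estimate of the barrier in electronic energy (the median of the other members), each member left out in turn.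

Now the molecule itself. Its own path has a 74.5 kcal/mol barrier in electronic energy above the minimum at the reactant end of the path at ωB97M-V/def2-TZVP//B3LYP-D3(BJ)/def2-SVP in the gas phase. And what separates the two ends of that path? The computed answer is a reaction energy of 0.0 kcal/mol in electronic energy between the minima at the two ends of the path at ωB97M-V/def2-TZVP//B3LYP-D3(BJ)/def2-SVP in the gas phase.

Can the geometry of the saddle point be estimated in the same way? For the bonds to oxygen the set offers a median C2-O5 length of 2.27 Å at the transition states of the class, with a 90th-percentile C2-O5 length of 2.43 Å and a 90th-percentile C4-O5 length of 2.44 Å. For the bonds to nitrogen it offers a median C2-N8 length of 1.68 Å and a 90th-percentile C4-N8 length of 2.26 Å.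

What do these give for the case in hand? On the nitrogen side, the class card's estimate of 1.69 Å for C4-N8 at the transition state, made without this reaction, came out 0.05 Å too long, and the class card's estimate of 1.68 Å for C2-N8 at the transition state, made without this reaction, came out 0.04 Å too long. On the oxygen side, the class card's estimate of 2.27 Å for C2-O5 at the transition state, made without this reaction, came out 0.10 Å too short, and the class card's estimate of 2.32 Å for C4-O5 at the transition state, made without this reaction, came out 0.05 Å too short.

Against what were these four estimates held? The optimised saddle point has lengths of 1.64 Å for C4-N8 and 2.37 Å for C2-O5 and 2.37 Å for C4-O5 and 1.64 Å for C2-N8 at the transition state.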